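Start with the ring of atoms in which the bonds change, and accept nothing beyond what is drawn: `Br[C:7]#[N+:4][O-:8].C[C:9](C)=[CH:5]c1cccc(Cl)c1>>C[C:9]1(C)[O:8][N:4]=[C:7](Br)[C@H:5]1c1cccc(Cl)c1`. Five atoms make up that ring: C7, N4 and O8 of `[O-][N+]#CBr`, with C5 and C9 of `CC(C)=Cc1cccc(Cl)c1`. The step drawn here, read from left to right, is a 1,3-dipolar cycloaddition of a nitrile oxide to an alkene.

Now check the drawing atom by atom. C7 carries the bromine and stands in a triple bond to N4. N4 carries the formal positive charge, O8 the formal negative one. On the other side, C5 holds one hydrogen and the chlorophenyl ring, with the chlorine meta to the point of attachment, and C9 holds two methyl groups. C5 and C9 share a double bond. The drawing also settles which atom goes to which: C7 is joined to C5, and O8 is joined to C9. Two bonds form, C7-C5 and O8-C9. C5-C9 drops to a single bond, and the link between C7 and N4 is drawn as a double bond on the right-hand side. Every atom of both reactants stands in `C[C:9]1(C)[O:8][N:4]=[C:7](Br)[C@H:5]1c1cccc(Cl)c1`: the bromine stays on C7, the chlorophenyl ring on C5 and the two methyl groups on C9. That drawn product has a ring of five atoms, and C5 is marked there as a stereocentre.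

The terms of the calculation come next. The setting, unless another is named: electronic energy, B3LYP-D3(BJ)/def2-SVP, the gas phase, with a barrier measured from the complex of the two partners. Bond orders are Wiberg bond orders in the IAO basis. The path has a single stage.

Where does the transition state lie? 25% of the stretch of the path in which the bonds change lies before the transition state. Look at C7-C5 and O8-C9 there: at 25% of the stretch of the path in which the bonds change, the electronic energy at B3LYP-D3(BJ)/def2-SVP in the gas phase is 13.3 kcal/mol above the complex of the two partners, with C7-C5 at 2.27 Å (bond order 0.25), O8-C9 at 2.43 Å (0.17).

How high is the barrier, then? The calculation gives a barrier of 13.3 kcal/mol at B3LYP-D3(BJ)/def2-SVP in the gas phase, in electronic energy, above the complex of the two partners. Right beside it stands a barrier of 16.0 kcal/mol at ωB97M-V/def2-TZVP//B3LYP-D3(BJ)/def2-SVP in the gas phase, in electronic energy, above the complex of the two partners.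

How far have the two forming bonds come at that saddle point? The two forming bonds have made 22% of their change in bond order at the transition state, on average: by that measure (under 40% early, over 60% late) it is early; where it lies on the way, in per cent of the stretch, is another measure.

And how do C7-C5 and O8-C9 stand near the close of the stretch? At 97% of the stretch of the path in which the bonds change, the electronic energy at B3LYP-D3(BJ)/def2-SVP in the gas phase is 32.5 kcal/mol below the complex of the two partners, with C7-C5 at 1.56 Å (bond order 0.95), O8-C9 at 1.64 Å (0.80).

The point at 97% of that stretch is not the path's end: its energy stands 10.5 kcal/mol above the minimum at the product end of the path. The step comes out with a reaction energy of -43.0 kcal/mol at B3LYP-D3(BJ)/def2-SVP in the gas phase, in electronic energy, between the minima at the two ends of the path. With the geometries unchanged, a better level, ωB97M-V/def2-TZVP, gives this step a reaction energy of -53.6 kcal/mol.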